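Student: If a paper quotes a barrier for this rearrangement, how far does the number depend on the level that was used?

Tutor: Let us start with the structures, and come to the numbers when we need them. The reactant is `[H]/N=[C:2](\C)[CH2:4]C[C:3](O)=[O:7]`. C2 is the imine carbon: it carries a methyl group, the nitrogen with its hydrogen, and the methylene carbon C4. One further methylene group links C4 to C3, the carbon of the carboxylic acid group. C3 bears a hydroxyl group and the carbonyl oxygen O7. The product is `[H]/N=[C:2](\C)[O:7][C:3]1(O)C[CH2:4]1`. Here C2 still has its methyl group and its nitrogen, but its third neighbour is now O7. C3 keeps its hydroxyl group and has become a member of a three-membered carbon ring.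

Which bonds have to change for that? C4-C2 breaks, and C4-C3 forms, which closes the small ring. C2-O7 forms, and C3-O7 drops to a single bond. So the imine carbon is handed from carbon to oxygen, while C4 attaches itself to the former carbonyl carbon. At the saddle point the reacting atoms C2, C4, C3 and O7 form a ring of four atoms.

Now your question splits into two. How high is the barrier at the level at which the geometries were optimised? And what do the other levels give as single points on those same geometries? We need a convention for the energies: barriers are counted from the minimum at the reactant end of the path; unless something else is named they are given in electronic energy, in the gas phase, at B3LYP-D3(BJ)/def2-SVP.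

For the barriers, on the geometries optimised at B3LYP-D3(BJ)/def2-SVP, the saddle point's and those of the minima on both sides, the barrier in electronic energy above the minimum at the reactant end of the path in the gas phase comes to 96.1 kcal/mol at B3LYP-D3(BJ)/def2-SVP, 97.1 kcal/mol at B3LYP/def2-SVP and 98.7 kcal/mol at ωB97M-V/def2-TZVP.

The reaction energies deserve a paragraph of their own. The geometry's own level yields a reaction energy in electronic energy between the minima at the two ends of the path at B3LYP-D3(BJ)/def2-SVP in the gas phase that comes to 41.6 kcal/mol. Next comes a reaction energy in electronic energy between the minima at the two ends of the path at B3LYP/def2-SVP//B3LYP-D3(BJ)/def2-SVP in the gas phase that comes to 40.8 kcal/mol. The third level in our order leads to a reaction energy in electronic energy between the minima at the two ends of the path at ωB97M-V/def2-TZVP//B3LYP-D3(BJ)/def2-SVP in the gas phase that comes to 40.4 kcal/mol.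

What remains is the shift of the barrier against the geometry's own level: in electronic energy in the gas phase, the change from B3LYP-D3(BJ)/def2-SVP to ωB97M-V/def2-TZVP//B3LYP-D3(BJ)/def2-SVP raises the barrier, counted from the minimum at the reactant end of the path, by 2.6 kcal/mol.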